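What happens between this ylide and methyl vinyl sulfide, and which atoms take part?

Start with the groups around the reacting atoms in `[CH:4]#[N+:7][CH2-:1].CS[CH:8]=[CH2:6]>>CS[C@@H:8]1[CH2:1][N:7]=[CH:4][CH2:6]1`. A sulfur carrying a methyl group sits directly on C8, and C6 next to it is a plain methylene end. As drawn, from left to right, this step is a 1,3-dipolar cycloaddition of a nitrile ylide to an alkene.

Take the ylide, `[CH:4]#[N+:7][CH2-:1]`, on its own. It is a chain of three heavy atoms: C4, N7 and C1. C4 carries one hydrogen and is joined to N7 by a triple bond. N7 carries the formal positive charge and bears no hydrogen. C1 is a methylene group with the formal negative charge, attached to N7 by a single bond. The two ends of this chain, C4 and C1, are both carbons, and each of them takes on a new partner.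

The alkene, `CS[CH:8]=[CH2:6]`, offers its double bond between C6 and C8. C8 carries one hydrogen and the methylthio group, and C6 carries two hydrogens. As drawn, no bond to the sulfur changes.

Two bonds form. C4-C6 joins the hydrogen-bearing end of the ylide to the methylene end of the alkene. C1-C8 joins the methylene carbon of the ylide to the carbon that carries sulfur. C6-C8 drops to a single bond.

The product, `CS[C@H:8]1[CH2:6][CH:4]=[N:7][CH2:1]1`, holds a new five-membered ring of C1, N7, C4, C6 and C8, and the formal charges are gone from it. N7 and C4 now share a double bond. C8 is a stereocentre, bearing the methylthio group, one hydrogen, C1 and C6.

In this class two molecules meet at the saddle point; level, geometries and harmonic frequencies: B3LYP-D3(BJ)/def2-SVP, gas phase; both barriers count from the separated molecules. Zero-point energy is what a molecule's vibrations keep at absolute zero; a barrier takes in its change from starting point to saddle point. A correction of +1.4 kcal/mol leads from 7.3 kcal/mol in electronic energy to 8.7 kcal/mol with zero-point energy. In the 104 reactions counted for this class the median correction is +1.4 kcal/mol, four in five from +1.0 kcal/mol to +1.6 kcal/mol. What to try on a further reaction of the class: add 1.4 kcal/mol, allow a margin of 0.4 kcal/mol; at least four cases in five stayed inside that. Here: 8.7 kcal/mol by the sum, 8.7 kcal/mol by the calculation: 0.0 kcal/mol apart, inside the margin.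

How often such an estimate holds was counted on some computed cases of the class; for further cases it may hold less often.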